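What barrier does the step `N/[N:5]=[C:9](/N)C[CH:3]=[C:2]=O>>N[N:5]1[C:2](=O)[C@@H:3]2C[C@:9]12N` have in two kinds of calculation, where does this step stand among its like, and what allowance goes with a next step of the same class? A class here gathers steps in which the same bonds change; in this step a carbon-carbon bond forms, a carbon-nitrogen bond forms, a carbon-carbon double bond becomes a single bond and a carbon-nitrogen double bond becomes a single bond; its fellow members are steps that start from one molecule, from a public data set, recomputed here. The sorting looks at the changing bonds and at which of them share an atom, at nothing beyond in the molecule; the members hold up to 9 non-hydrogen atoms. In the reactant, C9 bears an amino group and a methylene group, and its double bond runs to N5, which bears a second amino group. The methylene group links C9 to C3, a carbon with one hydrogen. C3 is the end of a ketene unit: it is double-bonded to C2, and C2 is double-bonded to the oxygen. The new bond C9-C3 forms across the methylene group, and the new bond N5-C2 forms at the ketene carbon. C3-C2 drops to a single bond, and C9-N5 drops to a single bond. At the saddle point the reacting atoms C9, C3, C2 and N5 form a ring of four atoms. The product `N[N:5]1[C:2](=O)[C@@H:3]2C[C@@:9]21N` is bicyclic: a four-membered ring of N5, C2, C3 and C9 shares the bond C9-C3 with a three-membered ring closed by the methylene carbon. C2 is now a carbonyl carbon bonded to N5, and C9 is a saturated carbon bearing N5 and its amino group. Geometries from B3LYP-D3(BJ)/def2-SVP; on them electronic energies in the gas phase, barriers from the minimum at the reactant end of the path. This step's barrier reads 35.9 kcal/mol at B3LYP-D3(BJ)/def2-SVP and 34.5 kcal/mol at ωB97M-V/def2-TZVP, a move by -1.4 kcal/mol. In its class, 91 steps computed alike, the same change comes to -2.8 kcal/mol in the median and to between -6.6 kcal/mol and +1.3 kcal/mol in eight of ten: this step lies inside that span. The class's median move, -2.8 kcal/mol, is smaller than the allowance, so it is the allowance that counts; for a next step of this class computed alike, add the class's median to its barrier at B3LYP-D3(BJ)/def2-SVP and allow 4.1 kcal/mol either way for the barrier at ωB97M-V/def2-TZVP: eight of ten or more of the counted steps lay inside. This step's own barriers, 35.9 kcal/mol at B3LYP-D3(BJ)/def2-SVP and 34.5 kcal/mol at ωB97M-V/def2-TZVP, differ by 1.4 kcal/mol; with the median added the sum reads 33.1 kcal/mol and misses by 1.4 kcal/mol: within the allowance. This step belongs to the 91 steps counted.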